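Notes to self on a pair of ring closures that differ in one group. Both members use the same carbonyl partner, `O[CH:2]=[O:5]`: C2 bears a hydrogen and a hydroxyl group and is doubly bonded to O5. The alkyne partner is `O[C:4]#[CH:1]` in the hydrogen member and `N[C:1]#[C:4]O` in the amino member. C4 carries a hydroxyl group in both. What varies is the group on C1, an atom that itself gets a new bond. As drawn, C1-C2 forms and C4-O5 forms, C1-C4 drops to a double bond, C2-O5 drops to a single bond, and the products `OC1=CC(O)O1` and `NC1=C(O)OC1O` each contain a ring of four atoms.

From the structures alone, the forecaster reasoned that the alkyne would act as the nucleophile through C1. It argued that a nitrogen lone pair on the attacking carbon should push up the filled pi levels of the alkyne and ease charge transfer into the carbonyl group. It also expected the nitrogen to conjugate with the ring double bond as that develops. Against this the forecaster thought that a donor on C1 would blur the polarisation of the alkyne. The forecaster judged the activation to outweigh this, so the amino member should have the lower barrier by a moderate margin.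

Conventions for the energies: the level is ωB97M-V/def2-TZVP//B3LYP-D3(BJ)/def2-SVP in the gas phase and the energies are given in electronic energy, unless something else is named; a barrier is counted from the complex of the two partners. On which member: the blind forecast that the amino member would have the lower barrier holds: the barrier in electronic energy above the complex of the two partners at ωB97M-V/def2-TZVP//B3LYP-D3(BJ)/def2-SVP in the gas phase for the amino member, 48.3 kcal/mol, is lower than that for the hydrogen member, 54.2 kcal/mol. The barrier in electronic energy above the complex of the two partners at ωB97M-V/def2-TZVP//B3LYP-D3(BJ)/def2-SVP in the gas phase of the amino member lies 5.9 kcal/mol below that of the hydrogen member. For the size of that gap, the blind forecast of 3.0 kcal/mol for the gap by which the amino member would lie below the other, both barriers taken in electronic energy above the complex of the two partners at ωB97M-V/def2-TZVP//B3LYP-D3(BJ)/def2-SVP in the gas phase, came out 2.9 kcal/mol too small.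

Now the two saddle points, where the reacting atoms form a ring of four atoms in each member. For what follows, bond orders are Wiberg bond orders in the IAO basis, at B3LYP-D3(BJ)/def2-SVP. The varied group stands on C1. The bond to ask about next is C1-C2. In length, C1-C2 at the transition state of the amino member, 1.69 Å, is shorter than C2-C1 at the transition state of the hydrogen member, 2.04 Å. In bond order, the share of its change in bond order that C2-C1 has made at the transition state of the hydrogen member, 38%, is smaller than the share of its change in bond order that C1-C2 has made at the transition state of the amino member, 67%. Then the carbon-oxygen closure at the other end of the alkyne: C4-O5 at the transition state of the amino member, 2.26 Å, is longer than O5-C4 at the transition state of the hydrogen member, 1.94 Å, and the share of its change in bond order that C4-O5 has made at the transition state of the amino member, 14%, is smaller than the share of its change in bond order that O5-C4 has made at the transition state of the hydrogen member, 28%. Within the amino member, at the transition state of the amino member, C4-O5 is less advanced than C1-C2. As for position along the path, the transition state of the hydrogen member is early, while the transition state of the amino member is central. Where the step ends: the reaction energy in electronic energy between the minima at the two ends of the path at ωB97M-V/def2-TZVP//B3LYP-D3(BJ)/def2-SVP in the gas phase for the hydrogen member, -10.1 kcal/mol, and that for the amino member, -11.0 kcal/mol, are about the same.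

To finish, the barriers at the level of the geometries. The hydrogen member has a 55.6 kcal/mol barrier in electronic energy above the complex of the two partners at B3LYP-D3(BJ)/def2-SVP in the gas phase for the hydrogen member. The amino member has a 47.8 kcal/mol barrier in electronic energy above the complex of the two partners at B3LYP-D3(BJ)/def2-SVP in the gas phase for the amino member.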